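`COC(=O)[C:2]1=[C:1](c2ncco2)[N:3](C)[C:7](=[O:4])[C:8]1=[O:9]`

I have to break two bonds, N3-C7 and C7-C8. Here they stand in the reaction: `COC(=O)[C:2]1=[C:1](c2ncco2)[N:3](C)[C:7](=[O:4])[C:8]1=[O:9]>>COC(=O)[C:2](/[C:1](c1ncco1)=[N:3]/C)=[C:8]=[O:9].[C-:7]#[O+:4]`. The step drawn here, read from left to right, is a loss of carbon monoxide from a pyrrole-2,3-dione to an imidoylketene.

I read the reactant now. N3, C1, C2, C8 and C7 make a five-membered ring. C1 and C2 share the ring's double bond. C7 carries O4 and C8 carries O9, and these two carbonyl carbons are bonded to each other. C2 holds the ester group. C1 holds the oxazole ring. N3 holds a methyl group.

C7 is bonded to N3 and to C8, so cutting both bonds takes C7 out of the ring with O4 still on it. That pair leaves as carbon monoxide, `[C-:7]#[O+:4]`. The rest stays as one molecule, `C/[N:3]=[C:1](/[C:2](=[C:8]=[O:9])C(=O)OC)c1ncco1`. I join no new pair of atoms. All that remains is a change of order among neighbours. N3 has lost C7 and keeps C1 and its methyl group. N3-C1 rises to a double bond. C2-C1 drops to a single bond. C8 has lost C7 and keeps C2 and O9. C8-C2 rises to a double bond. C7-O4 rises to a triple bond. The ester group stays on C2 throughout.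

Now I follow the path. Energies need a convention. The level is B3LYP-D3(BJ)/def2-SVP in the gas phase and the energies are given in electronic energy, unless something else is named; a barrier is counted from the minimum at the reactant end of the path. By bond order is meant the Wiberg bond order in the IAO basis, by charge the IAO charge. The atoms to watch are C7, N3 and C8. 25% into the stretch of the path in which the bonds change, the electronic energy at B3LYP-D3(BJ)/def2-SVP in the gas phase stands at 31.1 kcal/mol above the minimum at the reactant end of the path; N3-C7 is 1.69 Å long (bond order 0.73), C7-C8 is 1.89 Å long (0.63).

Where does the transition state lie? The transition state lies at 54% of the stretch of the path in which the bonds change. How high is the barrier? The calculation gives a barrier of 44.2 kcal/mol in electronic energy above the minimum at the reactant end of the path at B3LYP-D3(BJ)/def2-SVP in the gas phase. Beside it stands a barrier of 41.0 kcal/mol in electronic energy above the minimum at the reactant end of the path at ωB97M-V/def2-TZVP//B3LYP-D3(BJ)/def2-SVP in the gas phase. How far have the bond changes come at the transition state? Judged by how far the bond changes have come at the transition state, 72% on average (under 40% early, over 60% late), the transition state is late; the per cent of the stretch says where it lies on the way, which is another measure. The path runs in one stage.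

I go back to C7 and its two ring bonds. 97% into the stretch of the path in which the bonds change, the electronic energy at B3LYP-D3(BJ)/def2-SVP in the gas phase stands at 39.4 kcal/mol above the minimum at the reactant end of the path; N3-C7 is 2.51 Å long (bond order 0.10), C7-C8 is 2.78 Å long (0.03). The point at 97% of that stretch is not the path's end: its energy stands 4.3 kcal/mol above the minimum at the product end of the path. The step carries a reaction energy in electronic energy between the minima at the two ends of the path at B3LYP-D3(BJ)/def2-SVP in the gas phase that comes to 35.1 kcal/mol. With the geometries unchanged, a better level, ωB97M-V/def2-TZVP, gives this step a reaction energy of +25.0 kcal/mol.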